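Groups at the reacting atoms first, read off the drawing: `CCOC(C)(C)[C:6]#[CH:1].C1CO[BH:7]O1>>CCOC(C)(C)[C:6](=[CH2:1])[B:7]1OCCO1`. As drawn, from left to right, this step is a hydroboration of an alkyne by a free monomeric borane, boron and hydrogen adding to one side over four centres. In the alkyne, C1 is the end carbon and carries one hydrogen. C6 is the inner carbon of the triple bond, and its other neighbour is a carbon bearing two methyl groups and an ethoxy group. The ether oxygen stands two bonds from C6. The borane is a five-membered ring built from B7, two oxygens and two methylene carbons. B7 has three neighbours: both ring oxygens and H7. Two bonds form and one breaks. C6-B7 forms, joining boron to the inner alkyne carbon, the one next to the ether-bearing carbon. C1-H7 forms, placing the hydrogen from boron on the end carbon. B7-H7 breaks. C6-C1 goes from a triple bond to a double bond. In the product, C1 is a methylene end bearing two hydrogens, C6 bears B7 and the ether-bearing carbon, and B7 bears C6 where H7 stood. In the steps of this class two molecules meet at the saddle point; either barrier is a height above the separated molecules; energies, harmonic frequencies and geometries are from B3LYP-D3(BJ)/def2-SVP, each gas ideal, 1 atm, 298.15 K. Zero-point energy, thermal enthalpy and entropy all change on the way up; the first two changes, and minus the temperature times the third, make the electronic barrier a free energy of activation. For this step the calculation gives 28.7 kcal/mol in electronic energy and 41.7 kcal/mol in free energy: its correction is +13.0 kcal/mol. By itself the entropy term is +13.3 kcal/mol: two molecules that moved freely are one unit at the saddle point, and that motion is now vibration. Over 126 counted steps of the class: a median correction of +12.8 kcal/mol, +11.2 kcal/mol to +14.2 kcal/mol for four in five; this step's correction lies inside that range. For a further step of the class: its electronic barrier plus 12.8 kcal/mol, margin 1.6 kcal/mol: enough in at least four of five counted steps. For this step the sum is 41.5 kcal/mol, the computed barrier 41.7 kcal/mol: a gap of 0.2 kcal/mol, inside the margin.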